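In `Cl[C:3]#[N+:8][O-:1]` a chlorine sits on C3, C3 is bound to N8, and N8 carries O1, with a formal positive charge on nitrogen and a formal negative charge on oxygen. The partner `CO/[CH:4]=[CH:2]\C` has a double bond between C4 and C2: C4 bears the methoxy group and C2 bears a methyl group. The chain has C3 and O1 as its two ends and the alkene offers C4 and C2, so two pairings exist. On the methoxy-bearing carbon at carbon path, C3-C4 and O1-C2 form, and the ring closes to `CO[C@H:4]1[C:3](Cl)=[N:8][O:1][C@H:2]1C`. On the methoxy-bearing carbon at oxygen path, C3-C2 and O1-C4 form, and the ring closes to `CO[C@@H:4]1[O:1][N:8]=[C:3](Cl)[C@@H:2]1C`. Either way two bonds form, and each product holds a five-membered ring. C3-N8 drops to a double bond, and the bond between C4 and C2 drops to a single bond.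

The forecaster reasoned that the methoxy group would push electron density onto C2, which would make C2 the nucleophilic end of the alkene. It argued that C3 would be the electrophilic site, all the more with a chlorine on it. The forecaster expected that C3 would join C2 and that O1 would join C4. That pairing should also place the oxygen end on the carbon stabilized by its methoxy oxygen. The forecaster judged that the contact between chlorine and methyl on that path would be a small price. It reasoned that the other pairing would force C3 onto an electron-poor C4 at considerably greater cost. The forecaster expected that the methoxy-bearing carbon at oxygen path would have the lower barrier by a clear margin.

The level is ωB97M-V/def2-TZVP//B3LYP-D3(BJ)/def2-SVP in the gas phase and the energies are given in electronic energy, unless something else is named; a barrier is counted from the separated molecules. On the order of the two paths, the blind forecast that the methoxy-bearing carbon at oxygen path would have the lower barrier holds: the barrier in electronic energy above the separated molecules at ωB97M-V/def2-TZVP//B3LYP-D3(BJ)/def2-SVP in the gas phase on the methoxy-bearing carbon at carbon path, 12.2 kcal/mol, is higher than that on the methoxy-bearing carbon at oxygen path, 6.8 kcal/mol. The blind forecast of 3.5 kcal/mol for the gap by which the methoxy-bearing carbon at oxygen path would lie below the other, both barriers taken in electronic energy above the separated molecules at ωB97M-V/def2-TZVP//B3LYP-D3(BJ)/def2-SVP in the gas phase, came out 1.9 kcal/mol too small, which counts as a hit.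

Both saddle points contain a ring of five reacting atoms: C3, N8, O1 and the two alkene carbons. Following the two new bonds to the saddle point gives 2.37 Å for C3-C4 and 2.35 Å for O1-C2 at the transition state of the methoxy-bearing carbon at carbon path. The rival pairing of atoms has 2.31 Å for C3-C2 and 2.67 Å for O1-C4 at the transition state of the methoxy-bearing carbon at oxygen path. Between the two saddle points, the barrier in electronic energy above the separated molecules at ωB97M-V/def2-TZVP//B3LYP-D3(BJ)/def2-SVP in the gas phase of the methoxy-bearing carbon at carbon path lies 5.4 kcal/mol above that of the methoxy-bearing carbon at oxygen path. The methoxy-bearing carbon at oxygen path is favoured over the methoxy-bearing carbon at carbon path, of the paths computed.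

How far have the forming bonds come at these points? By bond order is meant the Wiberg bond order in the IAO basis, at B3LYP-D3(BJ)/def2-SVP. The mean share of their change in bond order that the two forming bonds have made at the transition state of the methoxy-bearing carbon at oxygen path, 18%, and that at the transition state of the methoxy-bearing carbon at carbon path, 23%, are about the same. On the balance between the two forming bonds, the synchronicity at the transition state of the methoxy-bearing carbon at oxygen path, 0.72, is smaller than that at the transition state of the methoxy-bearing carbon at carbon path, 0.95. The transition state is early in both paths. The two products differ as well: the reaction energy in electronic energy between the separate, relaxed molecules of the two sides at ωB97M-V/def2-TZVP//B3LYP-D3(BJ)/def2-SVP in the gas phase on the methoxy-bearing carbon at carbon path, -58.7 kcal/mol, is higher than that on the methoxy-bearing carbon at oxygen path, -66.7 kcal/mol. One further pair of barriers remains: the barrier in electronic energy above the separated molecules at B3LYP-D3(BJ)/def2-SVP in the gas phase on the methoxy-bearing carbon at oxygen path, 0.5 kcal/mol, is lower than that on the methoxy-bearing carbon at carbon path, 6.0 kcal/mol.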